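I read the groups off the drawing: `N#CC[N:3]=[N+:8]=[N-:4].CCO[C:9]1=[CH:5]CCC1>>CCO[C@@:9]12CCC[C@@H:5]1[N:3](CC#N)[N:8]=[N:4]2`. On the azide, a cyanomethyl group sits on N3, and N4 is the free end. On the alkene, an ethoxy group sits on C9, and C5 carries one hydrogen. C5 and C9 belong to a ring of five carbons. The new bonds are N3-C5 and N4-C9. C5-C9 drops to a single bond. N3-N8 drops to a single bond. I have the bookkeeping now.

As drawn, from left to right, this step is a 1,3-dipolar cycloaddition of an azide to an alkene.

I start with the forecaster's reading of these structures. The forecaster reasoned that the ethoxy group would make C5 the nucleophilic end of the alkene. It reasoned that C9 would carry positive character as the bonds developed. The forecaster thought that the cyanomethyl group would make the azide a better electrophile. It reasoned that N4 would be the most electrophilic atom. The natural pairing would then be C5 with N4 and C9 with N3. The forecaster concluded that the drawn bonds would form against that polarization. It expected this mismatch to push the barrier up. It thought that the cyanomethyl group and the ring of the alkene would pull the barrier back somewhat. The forecaster judged that two new carbon-nitrogen sigma bonds would outweigh the lost pi bonds. It expected a downhill step.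

Now I need a height. Unless something else is named, an energy here is an electronic energy at ωB97M-V/def2-TZVP on geometries from B3LYP-D3(BJ)/def2-SVP in the gas phase and a barrier is counted from the separated molecules. The calculation gives a 21.3 kcal/mol barrier at ωB97M-V/def2-TZVP//B3LYP-D3(BJ)/def2-SVP in the gas phase, in electronic energy, above the separated molecules. The blind forecast of 22.0 kcal/mol for the barrier in electronic energy above the separated molecules at ωB97M-V/def2-TZVP//B3LYP-D3(BJ)/def2-SVP in the gas phase proved 0.7 kcal/mol too high, which counts as a hit.

That is one saddle point and one number. I take the other kinds of energy one at a time, starting with the vibrations. Zero-point energy brings a 22.0 kcal/mol barrier at ωB97M-V/def2-TZVP//B3LYP-D3(BJ)/def2-SVP in the gas phase, in electronic energy with zero-point energy, above the separated molecules. Enthalpy comes next, with a 21.6 kcal/mol barrier at ωB97M-V/def2-TZVP//B3LYP-D3(BJ)/def2-SVP in the gas phase, in enthalpy, above the separated molecules. For free energy I write down a 35.2 kcal/mol barrier at ωB97M-V/def2-TZVP//B3LYP-D3(BJ)/def2-SVP in the gas phase, in free energy (harmonic, 1 atm), above the separated molecules.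

Next, the soft vibrations. The low-mode treatment after Grimme lets each vibration's entropy lie between that of a harmonic oscillator and that of a free rotor, closer to the rotor the softer the vibration, while zero-point energy and enthalpy stay harmonic. With those low modes I find a 35.9 kcal/mol barrier at ωB97M-V/def2-TZVP//B3LYP-D3(BJ)/def2-SVP in the gas phase, in free energy (low modes after Grimme, 1 atm), above the separated molecules.

I change the standard state now. The harmonic treatment then gives a 33.3 kcal/mol barrier at ωB97M-V/def2-TZVP//B3LYP-D3(BJ)/def2-SVP in the gas phase, in free energy (harmonic, 1 M), above the separated molecules. With the low modes after Grimme I have a 34.1 kcal/mol barrier at ωB97M-V/def2-TZVP//B3LYP-D3(BJ)/def2-SVP in the gas phase, in free energy (low modes after Grimme, 1 M), above the separated molecules.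

I go back to electronic energy, keep the geometries and change the level. The barrier in electronic energy above the separated molecules in the gas phase, always with the saddle point and the minima on both sides as optimised at B3LYP-D3(BJ)/def2-SVP, comes to 13.8 kcal/mol at B3LYP-D3(BJ)/def2-SVP, 19.8 kcal/mol at M06-2X/6-311+G(d,p), 24.1 kcal/mol at M06-2X/def2-TZVP and 21.3 kcal/mol at ωB97M-V/def2-TZVP. I measure each shift from the level of the geometries. In electronic energy in the gas phase, the change from B3LYP-D3(BJ)/def2-SVP to M06-2X/6-311+G(d,p)//B3LYP-D3(BJ)/def2-SVP raises the barrier, counted from the separated molecules, by 6.0 kcal/mol. In electronic energy in the gas phase, the change from B3LYP-D3(BJ)/def2-SVP to M06-2X/def2-TZVP//B3LYP-D3(BJ)/def2-SVP raises the barrier, counted from the separated molecules, by 10.3 kcal/mol.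

Last question: where does the step lead? The path ends with a reaction energy of -30.1 kcal/mol at ωB97M-V/def2-TZVP//B3LYP-D3(BJ)/def2-SVP in the gas phase, in electronic energy, between the minima at the two ends of the path. The path also carries a reaction energy of -24.3 kcal/mol at B3LYP-D3(BJ)/def2-SVP in the gas phase, in electronic energy, between the minima at the two ends of the path. The separate molecules give a reaction energy of -36.6 kcal/mol at ωB97M-V/def2-TZVP//B3LYP-D3(BJ)/def2-SVP in the gas phase, in electronic energy, between the separate, relaxed molecules of the two sides. The blind forecast of -30.0 kcal/mol for the reaction energy in electronic energy between the separate, relaxed molecules of the two sides at ωB97M-V/def2-TZVP//B3LYP-D3(BJ)/def2-SVP in the gas phase proved 6.6 kcal/mol too high.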